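How high is the barrier when one ring swings past another? You start with the drawing, and you read it before you touch any figure. Here is `Fc1cccc(Cl)c1-c1n[n:5]([CH3:2])[c:7](-[c:6]2[s:3]cc(Br)[c:8]2[CH3:4])[n:1]1`, case A, and here is `O=C(Nc1ccc2ccccc2c1)c1n[n:11][n:9](-[c:16]2[c:10]([CH3:12])ccc[cH:13]2)[c:17]1[CH3:15]`, case B. A neural network potential named OrbMol v2 yielded both geometries and energies. What is alike at the moving part? In each the step is a biaryl-type turn through the plane. Both axes are single bonds between aromatic rings, and in both drawings one end of the axis sits in a five-membered ring with nitrogens in it. What differs there? In case A, C6-C7 links carbon to carbon, and the partner is a second five-membered ring, the one holding S3. In case B, N9-C16 links a ring nitrogen to carbon, and the partner is a six-membered benzene ring. The remaining groups lie away from the axis: in case A a bromine on the ring of S3 and a benzene ring bearing fluorine and chlorine on the other ring, in case B an amide leading out to a naphthalene. You can set those aside as you look at the moving part.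

Take case A first. What sits beside the axis? Next to the axis of case A, C8 bears a methyl group, S3 is bare, N5 bears a methyl group and N1 is bare. Which atoms have to pass each other? Going through the plane brings C8 of case A past N1 and S3 past N5. The measure is gas-phase electronic energy, from the first minimum. That passage costs you a barrier of 1.5 kcal/mol for case A. A single starting conformer stands behind each barrier. Where does the turn end? The end of case A lies at 0.4 kcal/mol against the start, which counts as level. How far do the rings come round at the top? The twist of one ring against the other of case A reads 3° at the top, against about 50° at the outset and about 50° at the finish. Which contacts do you check there? At the top, where C8 of case A meets N1, H4···N1 is down to 2.64 Å. Where S3 of case A passes N5, S3···H2 closes to 2.84 Å at the top. And the frame around the axis? The angle C8-C6-C7 of case A reads 125° at the top, against 126° at the outset and 126° at the finish. C6-C7 of case A keeps the value 1.46 Å from start to end. The potential mimics ωB97M-V/def2-TZVPD.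

Now go to the other drawing and read it the same way. Next to the axis of case B, N11 is bare, C17 bears a methyl group, C13 bears a hydrogen and C10 bears a methyl group. At the top C17 of case B faces C13 and N11 faces C10. Here the passage costs you an 8.8 kcal/mol barrier for case B. The end minus the start of case B is 0.0 kcal/mol, too little to call one the lower. At the outset the twist of one ring against the other of case B is about 65°, at the top 0°, at the finish about 70°. Look again at the contacts. Where C17 of case B passes C13, H15···H13 closes to 2.03 Å at the top. At the top, where N11 of case B meets C10, N11···H12 is down to 2.49 Å. Then look at the frame. The angle N9-C16-C10 of case B goes from 119° at the outset to 122° at the top and to 119° at the finish. At the top N9-C16 of case B comes to 1.44 Å; it is 1.43 Å at the outset and 1.43 Å at the finish. Each molecule has a single computed saddle point here, and more may exist. How far apart do the two barriers stand? The barrier of case B is 7.3 kcal/mol higher than that of case A. Keep both drawings in view as you weigh that gap, with the ring pair at each axis in mind. These are different molecules, so a gap in barrier need not come from the axis alone.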